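`CCc1cccc([C:6]2=[CH:5][C:7](=[O:1])[C:3](=[O:10])[O:2]2)c1`

O2-C3 and C3-C7 are the two bonds that have to break in `CCc1cccc([C:6]2=[CH:5][C:7](=[O:1])[C:3](=[O:10])[O:2]2)c1>>CCc1cccc([C:6]([CH:5]=[C:7]=[O:1])=[O:2])c1.[C-:3]#[O+:10]`, and no bond forms between atoms that were previously unbonded. As drawn, from left to right, this step is a loss of carbon monoxide from a furan-2,3-dione to an alpha-oxoketene.

The reactant `CCc1cccc([C:6]2=[CH:5][C:7](=[O:1])[C:3](=[O:10])[O:2]2)c1` contains a five-membered ring of O2, C3, C7, C5 and C6. O2 is the ring oxygen, bonded to C3 and C6. C3 and C7 are adjacent carbonyl carbons: C3 carries O10 and C7 carries O1, each through a double bond. C5 bears one hydrogen and is double-bonded to C6. C6 bears a benzene ring, which has an ethyl group meta to the point of attachment; neither the benzene ring nor the ethyl group is among the reacting atoms. C3 is the atom shared by the two breaking bonds. It is bonded to O2, C7 and O10, and it departs with O10 alone as `[C-:3]#[O+:10]`, drawn with a formal negative charge on C3 and a formal positive charge on O10. C3-O10 rises to a triple bond. O2-C6 rises to a double bond, C5-C6 drops to a single bond, and C7-C5 rises to a double bond. The five-membered ring is gone: `CCc1cccc([C:6](=[O:2])[CH:5]=[C:7]=[O:1])c1` is an open chain with a new ketone at C6, which still carries the benzene ring. C5 keeps its hydrogen and links C6 to C7. C7 now bears two double bonds, one to C5 and one to O1, and this is the new ketene unit.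

Electronic energies in the gas phase, barriers from the reactant at its lowest located minimum; both levels on geometries from B3LYP-D3(BJ)/def2-SVP. This step's barrier reads 29.0 kcal/mol at B3LYP/def2-SVP and 28.7 kcal/mol at B3LYP-D3(BJ)/def2-SVP, a move by -0.3 kcal/mol. Among the 219 steps of its class computed alike the median move is -0.5 kcal/mol; between -1.0 kcal/mol and -0.2 kcal/mol lie eight of ten: this step lies inside that span. The class's median move, -0.5 kcal/mol, is small: what counts on a next step of this class computed alike is the allowance: the barrier at B3LYP/def2-SVP with the median added came within 0.5 kcal/mol of the barrier at B3LYP-D3(BJ)/def2-SVP in eight of ten or more of these steps. For this step too the sum came within the allowance: 28.5 kcal/mol, 0.2 kcal/mol from its barrier at B3LYP-D3(BJ)/def2-SVP.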